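`FC(F)[C:5]#[N+:7][S-:9].CO[C@@H](C)[CH:1]=[O:2]`

A difluoromethyl group sits on C5 of `FC(F)[C:5]#[N+:7][S-:9]`. C5 is triply bonded to N7, and N7 is joined to S9; N7 carries the positive formal charge and S9 the negative one. The partner `CO[C@@H](C)[CH:1]=[O:2]` is an aldehyde: C1 is double-bonded to O2 and carries one hydrogen and a stereogenic carbon, which bears a methoxy group and a methyl group. One molecule stands on the other side, `CO[C@@H](C)[C@H:1]1[C:5](C(F)F)=[N:7][S:9][O:2]1`.

The step drawn here, read from left to right, is a 1,3-dipolar cycloaddition of a nitrile sulfide to a carbonyl group. This way round is one of two ways in which these two partners could add; calculation alone does not settle which way such partners take in an experiment.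

What is new on the product side? C5-C1 forms and joins the nitrile carbon to the aldehyde carbon. S9-O2 forms and joins the sulfur to the aldehyde oxygen.

Which bonds are gone? No bond is gone outright. C1-O2, double in the aldehyde, drops to a single bond. C5-N7, triple in the nitrile sulfide, is drawn double in the product.

What does the product look like? It is a five-membered ring of two carbons, one nitrogen, one sulfur and one oxygen, drawn with no formal charges. C1 now bears hydrogen, the side chain, O2 and C5, and is drawn as a stereocentre.

Reaction energies are differences between the separate, relaxed molecules of the two sides; all energies are electronic energies in the gas phase; the geometries come from B3LYP-D3(BJ)/def2-SVP and stay the same at both levels. At B3LYP-D3(BJ)/def2-SVP this step's reaction energy is -24.9 kcal/mol; at ωB97M-V/def2-TZVP it is -35.7 kcal/mol; that is a shift of -10.8 kcal/mol. Over 63 counted steps of this class, the median shift is -8.3 kcal/mol and eight of ten fall between -10.0 kcal/mol and -6.9 kcal/mol; not among those counted, this step lies under that span. Given a further step of the class, take 8.3 kcal/mol off its reaction energy at B3LYP-D3(BJ)/def2-SVP to estimate the one at ωB97M-V/def2-TZVP, give or take 1.7 kcal/mol, as far as that span reaches from the median; the margin tells how well the one level can stand in for the other in this class, not how accurate either is. Worked on this step, -24.9 kcal/mol less 8.3 kcal/mol makes -33.2 kcal/mol, where ωB97M-V/def2-TZVP gives -35.7 kcal/mol; the difference, 2.5 kcal/mol, is outside the margin.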